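`CC[N+:2](=[CH2:9])[O-:8].[CH:3]#[CH:5]>>CC[N:2]1[CH2:9][CH:3]=[CH:5][O:8]1`

`c1ccc([N+:2](=[CH2:9])[O-:8])cc1.[CH:3]#[CH:5]>>c1ccc([N:2]2[CH2:9][CH:3]=[CH:5][O:8]2)cc1`

The pair shown is made of two reactions of a single class: each time, from left to right as drawn, a 1,3-dipolar cycloaddition of a nitrone to an alkyne.

One group is swapped between the two drawings: the ethyl member has an ethyl group on N2, and the phenyl member has a phenyl ring on N2. The left-hand side of each reaction holds two separate molecules, a nitrone and an alkyne. In the nitrone, N2 carries a positive formal charge and a double bond to the methylene carbon C9, and it is singly bonded to O8, which carries a negative formal charge. In the alkyne, a triple bond joins C3 and C5. The right-hand side of each reaction holds one neutral molecule with a ring of five atoms, running N2, C9, C3, C5, O8 and back to N2. Two bonds are new in that ring: C9-C3 forms and O8-C5 forms. C9-N2 drops to a single bond, and C3-C5 drops to a double bond. Both formal charges are gone. On each side the ethyl or phenyl group sits directly on N2, an atom whose bonds change. C9 and O8 lie next to that nitrogen, and C3 and C5 lie further off.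

Structures are not part of the comparison: reactants and products are those optimised at B3LYP-D3(BJ)/def2-SVP for both levels; two reaction energies within 1.0 kcal/mol of each other are too close to call; otherwise the more negative one is named as the lower; a reaction energy is, for both members, the difference between the separate, relaxed molecules of the two sides, left-hand side subtracted from right-hand side; the reaction energies compared are electronic ones, for the gas phase.

At B3LYP-D3(BJ)/def2-SVP, -51.2 kcal/mol is computed as the reaction energy of the ethyl member, -56.0 kcal/mol as that of the phenyl member, so that the phenyl member lies 4.8 kcal/mol lower.

For the reaction energy at ωB97M-V/def2-TZVP the calculation returns -51.1 kcal/mol for the ethyl member and -53.9 kcal/mol for the phenyl member, so that the phenyl member lies 2.8 kcal/mol lower.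

Subtracting the ethyl member's reaction energy from the phenyl member's gives the energy of a formal exchange: the phenyl member's reaction forwards, the ethyl member's backwards.

On going from B3LYP-D3(BJ)/def2-SVP to ωB97M-V/def2-TZVP the reaction energy of the ethyl member shifts by +0.1 kcal/mol, the one of the phenyl member by +2.1 kcal/mol; with its sign, the difference is -4.8 kcal/mol before and -2.8 kcal/mol after the change, 2.0 kcal/mol apart.

For 474 counted pairs from 451 reactions of the class, one reaction energy shifts by 1.0 kcal/mol and a pair's difference by 0.7 kcal/mol (median sizes); in eight pairs out of ten the difference changes by 1.9 kcal/mol at most; a lower member is named at B3LYP-D3(BJ)/def2-SVP in 310 pairs; at ωB97M-V/def2-TZVP that member stays lower in 280, gives way in 1, and the call is too close in 29; the pairs counted for the class include this pair.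

Given a further pair from this class, the difference at ωB97M-V/def2-TZVP can be put equal to the one at B3LYP-D3(BJ)/def2-SVP, a rule that is off by 1.9 kcal/mol or less eight times out of ten; the ranking is kept in 280 of 310 ranked pairs; single reaction energies are shifted more, but less than twice as much: 1.0 kcal/mol against 0.7 kcal/mol in the median; agreement between the two settings is counted; the accuracy of either level is a separate matter.

In this pair the difference changes by 2.0 kcal/mol, outside the rule's 1.9 kcal/mol; at B3LYP-D3(BJ)/def2-SVP as at ωB97M-V/def2-TZVP, the lower reaction energy belongs to the phenyl member.

How often such an estimate holds was counted on some computed cases of the class; for further cases it may hold less often.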